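Question: for the addition of `C#[N+][CH2-]` to `CN(C)/C=C/C#N`, follow the path from reactants to product and say where the transition state lies, what the barrier is, and how far each of the two new bonds has come there.

Answer. At the reactant end there are two separate molecules. The first, `[CH:7]#[N+:6][CH2-:2]`, is a chain of three atoms: the methylene carbon C2 carries the formal negative charge, the central nitrogen N6 the formal positive charge, and C7 is the terminal carbon drawn with a triple bond to N6. The second, `CN(C)/[CH:9]=[CH:8]/C#N`, is an alkene in which C9 bears the dimethylamino group and C8 bears the cyano group. The product `CN(C)[C@H:9]1[CH2:2][N:6]=[CH:7][C@@H:8]1C#N` is a ring of five atoms. Reading the whole change from `[CH:7]#[N+:6][CH2-:2].CN(C)/[CH:9]=[CH:8]/C#N>>CN(C)[C@H:9]1[CH2:2][N:6]=[CH:7][C@@H:8]1C#N`, C7-C8 forms and C2-C9 forms, and C8-C9 drops to a single bond. In the ring the dimethylamino group still stands on C9 and the cyano group still on C8, and N6 is drawn with a double bond to C7.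

Three things are open. Does the path hold an intermediate between the reactants and the ring? Where on it does the transition state lie, and at what energy? How far has each of the two new bonds come there?

Two conventions are needed for the answers. For the bonds, by bond order is meant the Wiberg bond order in the IAO basis, by charge the IAO charge. For the energies, barriers are counted from the complex of the two partners; unless something else is named they are given in electronic energy, in the gas phase, at B3LYP-D3(BJ)/def2-SVP.

On the shape of the path, the calculation finds that the path runs in one stage.

The place to look next is the top of the climb, and there the two contacts between the molecules, from C7 to C8 and from C2 to C9. In the computed path, 35% into the stretch of the path in which the bonds change, the electronic energy at B3LYP-D3(BJ)/def2-SVP in the gas phase stands at 17.8 kcal/mol above the complex of the two partners; C7-C8 is 2.34 Å long (bond order 0.26), C2-C9 is 2.41 Å long (0.29). This point is the saddle point itself: the transition state comes at 35% of the stretch of the path in which the bonds change. As to its character, judged by how far the bond changes have come, the transition state is early. On the relative progress of the two contacts, at the transition state, C2-C9 and C7-C8 are about equally far along.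

The climb comes out as a barrier of 17.8 kcal/mol in electronic energy above the complex of the two partners at B3LYP-D3(BJ)/def2-SVP in the gas phase. A single-point energy on the same geometry gives a barrier of 18.8 kcal/mol in electronic energy above the complex of the two partners at ωB97M-V/def2-TZVP//B3LYP-D3(BJ)/def2-SVP in the gas phase.

Beyond the top, the question for each new bond is where on the path it passes the midpoint of its change. According to the bond orders, C7-C8 reaches half of its change at 52% of the stretch of the path in which the bonds change, and C2-C9 reaches half of its change at 49% of that stretch.

What remains is the product end, where the same two distances and the energy are to be read once again in the closing ring. There, 96% into the stretch of the path in which the bonds change, the electronic energy at B3LYP-D3(BJ)/def2-SVP in the gas phase stands at 32.3 kcal/mol below the complex of the two partners; C7-C8 is 1.66 Å long (bond order 0.90), C2-C9 is 1.76 Å long (0.88).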